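Question: how high is the barrier of the step below, and on what does that number depend?

As drawn, `C[C:1]([CH3:5])=[CH:9][CH-:7][N+:10]#[C:8]C1CCCC1>>C[C:1](=[CH2:5])/[CH:9]=[CH:7]\[N:10]=[CH:8]\C1CCCC1` carries a cyclopentyl group on C8, and N10, with the positive formal charge, stands between C8 and C7, which bears the negative one. C7 is joined to C9, and C9 to C1. C1 holds two methyl groups, and one of them, C5, carries H5. As drawn, from left to right, this step is a [1,6] shift of hydrogen from a methyl group, cis to the dipole on the far carbon of the vinyl group, to the nitrile carbon of a C-vinyl nitrile ylide, giving a 2-azatriene. H5-C5 breaks and H5-C8 forms. C5-C1 rises to a double bond, C9-C7 rises to a double bond, C1-C9 drops to a single bond, and C8-N10 drops from a triple to a double bond.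

How high is the saddle point between the two ends? How far does its height move from one kind of energy to the next? From which minimum is it counted?

For the answer, unless something else is named, an energy here is an electronic energy at ωB97M-V/def2-TZVP on geometries from B3LYP-D3(BJ)/def2-SVP in the gas phase and a barrier is counted from the reactant at its lowest located minimum. On that footing the calculation finds a barrier of 14.9 kcal/mol in electronic energy above the reactant at its lowest located minimum at ωB97M-V/def2-TZVP//B3LYP-D3(BJ)/def2-SVP in the gas phase.

The next term is the zero-point energy, and with it the step has a barrier of 12.6 kcal/mol in electronic energy with zero-point energy above the reactant at its lowest located minimum at ωB97M-V/def2-TZVP//B3LYP-D3(BJ)/def2-SVP in the gas phase. Going from electronic energy to electronic energy with zero-point energy at B3LYP-D3(BJ)/def2-SVP in the gas phase lowers the barrier, counted from the reactant at its lowest located minimum, by 2.3 kcal/mol. Enthalpy comes next, and here the step shows a barrier of 11.7 kcal/mol in enthalpy above the reactant at its lowest located minimum at ωB97M-V/def2-TZVP//B3LYP-D3(BJ)/def2-SVP in the gas phase. Going from electronic energy to enthalpy at B3LYP-D3(BJ)/def2-SVP in the gas phase lowers the barrier, counted from the reactant at its lowest located minimum, by 3.2 kcal/mol.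

The free energy of activation is the difference in free energy between the saddle point and the starting minimum, the quantity that enters the rate of the step. The calculation arrives at a barrier of 14.5 kcal/mol in free energy (harmonic, 1 atm) above the reactant at its lowest located minimum at ωB97M-V/def2-TZVP//B3LYP-D3(BJ)/def2-SVP in the gas phase. Going from electronic energy to free energy (harmonic, 1 atm) at B3LYP-D3(BJ)/def2-SVP in the gas phase moves the barrier, counted from the reactant at its lowest located minimum, by 0.4 kcal/mol: the two values count as about the same. A separate treatment of the low modes gives a barrier of 13.9 kcal/mol in free energy (low modes after Grimme, 1 atm) above the reactant at its lowest located minimum at ωB97M-V/def2-TZVP//B3LYP-D3(BJ)/def2-SVP in the gas phase. The standard state is the last choice of this kind. With the harmonic treatment, the change of standard state gives a barrier of 14.5 kcal/mol in free energy (harmonic, 1 M) above the reactant at its lowest located minimum at ωB97M-V/def2-TZVP//B3LYP-D3(BJ)/def2-SVP in the gas phase. With the low modes after Grimme, it gives a barrier of 13.9 kcal/mol in free energy (low modes after Grimme, 1 M) above the reactant at its lowest located minimum at ωB97M-V/def2-TZVP//B3LYP-D3(BJ)/def2-SVP in the gas phase.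

Every barrier so far starts at the zero named at the head of the answer. The minimum at the reactant end of the path is a starting point of its own, and from it the step has a barrier of 13.6 kcal/mol in electronic energy above the minimum at the reactant end of the path at ωB97M-V/def2-TZVP//B3LYP-D3(BJ)/def2-SVP in the gas phase.

Where does the step lead? The path ends with a -17.3 kcal/mol reaction energy in electronic energy between the minima at the two ends of the path at B3LYP-D3(BJ)/def2-SVP in the gas phase. The step has a -23.6 kcal/mol reaction energy in electronic energy between the minima at the two ends of the path at ωB97M-V/def2-TZVP//B3LYP-D3(BJ)/def2-SVP in the gas phase.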